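`O=[C:2]1[O:9][C:6](=O)[O:1]1`

Two bonds have to break in this case, C2-O9 and C6-O1, and no new bond has to form between atoms that were apart. The reactant `O=[C:2]1[O:9][C:6](=O)[O:1]1` is a ring of four atoms in which carbon and oxygen alternate: C2, O9, C6 and O1. Each ring carbon carries one further oxygen outside the ring, drawn as a double bond. The two bonds that break lie opposite each other in the ring. The two ring bonds that stay are C2-O1 and C6-O9. C2-O1 rises to a double bond, and C6-O9 rises to a double bond as well. What remains is a pair of identical triatomic molecules, `O=[C:2]=[O:1]` and `O=[C:6]=[O:9]`. The whole change reads `O=[C:2]1[O:9][C:6](=O)[O:1]1>>O=[C:2]=[O:1].O=[C:6]=[O:9]`. The reacting atoms are the ring itself, so the transition state also has a ring of four atoms.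

The drawn structures leave several matters open. Do the two breaking bonds go together or one after the other? Where on the path does the transition state lie? How high is the barrier, and where does the energy stand once the ring has opened?

Two conventions are needed for what comes next: bond orders are Wiberg bond orders in the IAO basis, and energies are given in electronic energy at B3LYP-D3(BJ)/def2-SVP in the gas phase, unless something else is named, and a barrier is counted from the minimum at the reactant end of the path.

The path is taken from the reactant end. The things to look at there are the two ring bonds that are to break, their lengths and their bond orders. In the calculation, 2% into the stretch of the path in which the bonds change, the electronic energy at B3LYP-D3(BJ)/def2-SVP in the gas phase stands at 0.8 kcal/mol above the minimum at the reactant end of the path; C2-O9 is 1.44 Å long (bond order 0.87), C6-O1 is 1.44 Å long (0.87).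

The next matter is the sequence of the two breaking bonds, which the drawing leaves undecided. On this the calculation is explicit: along the path C6-O1 and C2-O9 change together. Whether one of them stands apart at the saddle point is a separate question, and there C6-O1 and C2-O9 are about equally far along at the transition state.

Where, then, is that saddle point? According to the calculation, the transition state comes at 39% of the stretch of the path in which the bonds change.

With its position settled, the height of the climb can be given. The calculation gives a barrier of 10.9 kcal/mol in electronic energy above the minimum at the reactant end of the path at B3LYP-D3(BJ)/def2-SVP in the gas phase. A single-point energy on the same geometries gives a barrier of 13.2 kcal/mol in electronic energy above the minimum at the reactant end of the path at ωB97M-V/def2-TZVP//B3LYP-D3(BJ)/def2-SVP in the gas phase.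

What is left is the product end of the path. The same two distances are the ones to inspect there, along with what is left of their bond orders and the energy of the separating pair. In the calculation, 98% into the stretch of the path in which the bonds change, the electronic energy at B3LYP-D3(BJ)/def2-SVP in the gas phase stands at -25.1 kcal/mol above the minimum at the reactant end of the path; C2-O9 is 2.16 Å long (bond order 0.05), C6-O1 is 2.16 Å long (0.05).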